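Look at what sits around the sulfur in this step: `N#Cc1ccc([S@:5]([CH2:6][CH:3]=[CH2:8])=[O:1])cc1>>N#Cc1ccc([S:5][O:1][CH2:8][CH:3]=[CH2:6])cc1`. The step drawn here, read from left to right, is a [2,3]-sigmatropic rearrangement of an allylic sulfoxide or selenoxide (the Mislow-Evans type). What does S5 carry on the left? Three groups: a double bond to O1, a benzene ring with a cyano group para to the sulfur, and the methylene carbon C6 of an allyl group. The sulfur is also drawn with a defined configuration. What lies next to C6? That is C3, a carbon with one hydrogen, joined by a double bond to C8, the terminal methylene carbon. Now walk along the atoms from oxygen to that terminal carbon: O1, S5, C6, C3, C8. The chain has five atoms, and its two ends, O1 and C8, carry no bond to each other in the reactant.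

Which bonds change? C8-O1 forms, joining the two ends of that chain. C6-S5 breaks, and the allyl group loses its link to sulfur at C6. In the same step, C3-C6 rises to a double bond, C8-C3 drops to a single bond, and S5-O1 drops to a single bond. At the saddle point, the reacting atoms S5, O1, C8, C3 and C6 form a ring of five atoms. What stays as drawn? The cyano group, the benzene ring and its bond to S5 appear on both sides. What is new in `[CH2:6]=[CH:3][CH2:8][O:1][S:5]c1ccc(C#N)cc1`? O1 now bridges S5 and C8, S5 bears the ring and O1 and has no stereo mark, and C6 is the methylene end of the new alkene.

Counted from the reactant at its lowest located minimum: electronic energies, gas phase, geometries from B3LYP-D3(BJ)/def2-SVP throughout. This step's barrier is 10.7 kcal/mol at B3LYP-D3(BJ)/def2-SVP and 16.4 kcal/mol at B3LYP-D3(BJ)/def2-TZVP: it moves by +5.7 kcal/mol. For that change the class's median is +5.9 kcal/mol over 99 steps computed alike; eight of ten lie between +2.4 kcal/mol and +7.2 kcal/mol; this step lies inside that span. For a next step of this class computed alike: add the class's median to the barrier at B3LYP-D3(BJ)/def2-SVP and allow for 3.5 kcal/mol: in eight of ten or more of these steps the sum lay that near the barrier at B3LYP-D3(BJ)/def2-TZVP. For this step too the sum came within the allowance: 16.6 kcal/mol, 0.2 kcal/mol from its barrier at B3LYP-D3(BJ)/def2-TZVP; taken as it is, the barrier at B3LYP-D3(BJ)/def2-SVP misses that at B3LYP-D3(BJ)/def2-TZVP by 5.7 kcal/mol; this step is one of the 99 steps counted.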